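`[H]/[N:5]=[C:6](\C)[N:4](C)[CH2:1]N.[H][H]`

The carbon C6 of the reactant carries a methyl group, a double bond to N5 and a single bond to N4. N5 bears one hydrogen. N4 bears a methyl group and C1, a methylene carbon that holds an amino group. The second partner is dihydrogen, Ha-Hb. The reaction as drawn is `[H]/[N:5]=[C:6](\C)[N:4](C)[CH2:1]N.[H][H]>>C[C:6]([NH2:5])([NH:4]C)[CH2:1]N`. C6-C1, N4-Ha and N5-Hb form, while C1-N4 and Ha-Hb break, and C6-N5 drops to a single bond. C1 thus moves with its amino group from N4 to C6, Hb ends on N5 and Ha ends on N4. Neither hydrogen ends on carbon. The reacting atoms C6, C1, N4, Ha, Hb and N5 form a ring of six atoms at the transition state.

The forecaster reasoned that splitting dihydrogen without a catalyst would be costly. It thought that the shift of C1 from N4 to C6 would raise the barrier further. The forecaster assumed that Ha-Hb would be worked on first. It reasoned that N4 would release C1 only as N4-Ha and N5-Hb formed. The forecaster concluded that the transition state would be late because the product would be reached only after the migration was complete. It expected the path to run in two stages.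

For the path, unless something else is named, an energy here is an electronic energy at B3LYP-D3(BJ)/def2-SVP in the gas phase, and a barrier is counted from the complex of the two partners. The bond orders are of Wiberg's kind, in the IAO basis and the charges are IAO charges. The atoms to watch are C1 and N4, and with them Ha and Hb: 1% into the stretch of the path in which the bonds change, the electronic energy at B3LYP-D3(BJ)/def2-SVP in the gas phase stands at 35.5 kcal/mol above the complex of the two partners; C6-C1 is 2.31 Å long (bond order 0.03), N4-Ha is 3.27 Å long (0.00), N5-Hb is 2.41 Å long (0.01), C1-N4 is 1.78 Å long (0.73), Ha-Hb is 0.76 Å long (0.98). Do the bonds change together or one after the other? The blind forecast that Ha-Hb would change before C1-N4 along the path does not hold: along the path Ha-Hb lags behind C1-N4. C1-N4 reaches half of its change at 27% of the stretch of the path in which the bonds change, and Ha-Hb reaches half of its change at 81% of that stretch. Along the path Ha-Hb and N5-Hb change together, and along the path Ha-Hb and N4-Ha change together. Then C1-N4 and Ha-Hb are again the bonds to read: 50% into the stretch of the path in which the bonds change, the electronic energy at B3LYP-D3(BJ)/def2-SVP in the gas phase stands at 71.8 kcal/mol above the complex of the two partners; C6-C1 is 2.25 Å long (bond order 0.11), N4-Ha is 2.46 Å long (0.01), N5-Hb is 2.10 Å long (0.04), C1-N4 is 2.32 Å long (0.33), Ha-Hb is 0.76 Å long (0.95). At 50% of that stretch the path is not yet at its end: the energy there lies 86.8 kcal/mol above the minimum at the product end of the path. The calculation gives a reaction energy of -15.0 kcal/mol in electronic energy between the minima at the two ends of the path at B3LYP-D3(BJ)/def2-SVP in the gas phase.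

Where does the transition state lie? The transition state lies at 77% of the stretch of the path in which the bonds change. The blind forecast that the transition state would be late does not hold: the several forming and breaking bonds have made 44% of their change in bond order at the transition state, on average: by that measure (under 40% early, over 60% late) it is central; where it lies on the way, in per cent of the stretch, is another measure. At the transition state, Ha-Hb is less advanced than C1-N4, and at the transition state, N5-Hb and N4-Ha are about equally far along. As to the shape of the path, the blind forecast that the path would run in two stages does not hold: the path runs in one stage. How high is the transition state? The calculation arrives at a barrier of 99.5 kcal/mol in electronic energy above the complex of the two partners at ωB97M-V/def2-TZVP//B3LYP-D3(BJ)/def2-SVP in the gas phase. Beside it stands a barrier of 90.9 kcal/mol in electronic energy above the complex of the two partners at B3LYP-D3(BJ)/def2-SVP in the gas phase. The blind forecast of 70.0 kcal/mol for the barrier in electronic energy above the complex of the two partners at B3LYP-D3(BJ)/def2-SVP in the gas phase lies 20.9 kcal/mol under the calculated value.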